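The groups at the reacting atoms can be read straight from the reaction as drawn, `N#CC/C=[C:4]1/[CH2:8][C:1](=O)[O:7]1>>N#CCC=[C:4]=[CH2:8].O=[C:1]=[O:7]`. C8 is a ring methylene carbon: beyond its two hydrogens it bears no substituent, and its carbon neighbours are C4 and C1. C1 is a carbonyl carbon, bonded to C8, to the ring oxygen O7 and, by a double bond, to an oxygen that carries no label. O7 has C1 and C4 as its neighbours and bears nothing else. C4 bears no hydrogen; besides its ring bonds to C8 and O7, it has an exocyclic double bond to an unlabelled carbon with one hydrogen. That alkene carbon carries a methylene group, and the methylene group carries the cyano group, whose carbon stands three bonds from C4. The reactant `N#CC/C=C1/CC(=O)O1` contains a four-membered ring of three carbons and one oxygen. The products are the allene `C=C=CCC#N` and carbon dioxide `O=C=O`.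

As drawn, from left to right, this step is a loss of carbon dioxide from a 4-alkylidene beta-lactone to an allene.

Two bonds break in this step, C8-C1 and O7-C4, and they share no atom. Going round the ring from C4, one meets C4-C8, C8-C1, C1-O7 and O7-C4, so the bonds that break alternate with the bonds that remain. Each of the remaining two gains an order: C4-C8 rises to a double bond, and C1-O7 rises to a double bond. No pair of atoms that is unbonded in the reactant becomes bonded in the products. With both breaking bonds gone, the ring is gone as well. C1 leaves with its two oxygens, O7 and the carbonyl oxygen, as carbon dioxide. C4 then stands between two double bonds, one to C8 and one to the unlabelled alkene carbon, and C8 is the methylene end of the allene. The methylene group and the cyano group pass into the allene with their bonds as drawn, and no bond to hydrogen changes anywhere in the step.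

Counted from the minimum at the reactant end of the path, the energies are electronic, at B3LYP-D3(BJ)/def2-SVP in the gas phase; how far a bond has come is measured by the share made of its change in Wiberg bond order from end to end of the path. 47.6 kcal/mol up to the saddle point, -3.1 kcal/mol from end to end of the path. The saddle point in numbers: C8-C1 1.80 Å (bond order 0.54) and O7-C4 2.13 Å (bond order 0.20). 61%: so far, on the mean, the two breaking bonds have come at the saddle point; over 39 steps of the class, computed alike, the median is 61%, and the middle eight tenths run from 60% to 63%: this step lies at that median. Up to a reaction energy of -3.5 kcal/mol, their median, these steps make up the more downhill half, with saddle points at a median of 62%; the other half at 61%: within a point of each other: in this class the two halves do not part; this step is of the less downhill half. Three classes, computed alike and ordered by their median reaction energies, each with that median and, behind it, the median of how far the bonds have come at its saddle points: 156 steps of the kind a 1,3-dipolar cycloaddition of an azide to an alkyne: -66.5 kcal/mol, 22%; 470 steps of the kind a 1,3-dipolar cycloaddition of an azide to an alkene: -20.4 kcal/mol, 35%; this step's own class, 39 steps: -3.5 kcal/mol, 61%. In 0 of every 100 steps of this step's class the bond that stands in C8-C1's place is further along at the saddle point than the one in O7-C4's, in 97 the other way round; in 3 the two are level or no call can be made; in this step O7-C4 is the further along. On a next step of this step's class allow for 2 points to either side of the class's median: eight of ten or more of its steps lie within that.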